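Start with the bonds that have to be made and broken, and read them off the labels of this reaction: `COC(=O)O[C:2]1=[CH:4][C@@H:8]([Si:5](C)(C)C)[CH:9]=[CH:7]1>>COC(=O)O[C:2]1=[CH:7][C@H:9]([Si:5](C)(C)C)[CH:8]=[CH:4]1`. The step drawn here, read from left to right, is a [1,5]-sigmatropic shift of a silyl group around a cyclopentadiene ring.

Which bond has to be made? Si5-C9 forms. Which has to be broken? Si5-C8 breaks. Silicon carries three methyl groups, and these stay on it from left to right. Where are C8 and C9 in the molecule? They are neighbours in a five-membered carbon ring, and you can walk round that ring as C2, C4, C8, C9, C7 and back to C2.

Now look at the reactant in detail. C2 bears the oxygen of a methyl carbonate group and has a double bond to C4. C4 bears one hydrogen. C8 is the saturated ring carbon: it bears the trimethylsilyl group and one hydrogen. C9 and C7 each bear one hydrogen, and a double bond joins them.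

What must the double bonds do when silicon changes its carbon? C8-C4 rises to a double bond, and C7-C2 rises to a double bond. C9-C7 drops to a single bond, and C2-C4 drops to a single bond.

What is new in the product? C9 is now the saturated ring carbon, with silicon and one hydrogen on it, and C8 now bears one hydrogen alone. The methyl carbonate group is still on C2.

Gas phase, electronic energies, barriers from the reactant at its lowest located minimum; the geometries come from B3LYP-D3(BJ)/def2-SVP. Between M06-2X/def2-TZVP and ωB97M-V/def2-TZVP this step's barrier moves by +1.0 kcal/mol: from 12.9 kcal/mol to 13.9 kcal/mol. Of its class 212 steps are computed alike: for them that move has a median of +1.0 kcal/mol, and eight of ten lie between +0.7 kcal/mol and +1.1 kcal/mol: this step lies inside that span. In eight of ten or more of these steps the class's median, added to the barrier at M06-2X/def2-TZVP, gave the barrier at ωB97M-V/def2-TZVP to within 0.3 kcal/mol: on a next step of the class computed alike allow for that much. For this step the sum is 13.9 kcal/mol and the barrier at ωB97M-V/def2-TZVP 13.9 kcal/mol: 0.0 kcal/mol apart, within the allowance.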